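How does this open chain close to a ring, step by step along the path?

Good question. We begin at the reactant end of the path, with the structures as drawn. The reaction is `Fc1c(F)c(F)c([C:8]#[N+:9][CH-:7][C:6](C(F)(F)F)=[CH2:4])c(F)c1F>>Fc1c(F)c(F)c([C:8]2=[N:9][CH:7]=[C:6](C(F)(F)F)[CH2:4]2)c(F)c1F`.

Read the left side atom by atom. C8 carries the ring with five fluorine atoms and is joined to N9 by a triple bond, and N9 bears the formal positive charge. N9 is joined to C7, which bears the formal negative charge and one hydrogen. C7 is joined to C6, and C6 carries the trifluoromethyl group and a double bond to the methylene end, C4. That gives a chain running from C8 through N9, C7 and C6 to C4.

Now read the right side. The product has a five-membered ring and no formal charges. Its new bond is C8-C4, the one bond drawn as forming. Between C8 and N9 the drawing shows a double bond in place of the triple bond. C7-C6 gains double-bond character, and C6-C4 drops to a single bond. The trifluoromethyl group stays on C6, and the fluorinated ring stays on C8. The step drawn here, read from left to right, is a 1,5-electrocyclisation of a C-vinyl nitrile ylide.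

What is open now is where along the path the bonds change and what the change costs. The setting, unless another is named: electronic energy, B3LYP-D3(BJ)/def2-SVP, the gas phase, with a barrier measured from the minimum at the reactant end of the path. The bond orders are of Wiberg's kind, in the IAO basis and the charges are IAO charges.

Look at C8 and C4 now. 3% into the stretch of the path in which the bonds change, the electronic energy at B3LYP-D3(BJ)/def2-SVP in the gas phase stands at 9.7 kcal/mol above the minimum at the reactant end of the path; C8-C4 is 2.77 Å long (bond order 0.14).

Where does the transition state lie? The transition state is reached at 31% of the stretch of the path in which the bonds change.

How far has the bond change come at that saddle point? Judged by how far the bond change has come at the transition state, 25% (under 40% early, over 60% late), the transition state is early; the per cent of the stretch says where it lies on the way, which is another measure.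

How high is the saddle point? In the calculation the path has a barrier that comes to 12.6 kcal/mol in electronic energy above the minimum at the reactant end of the path at B3LYP-D3(BJ)/def2-SVP in the gas phase. Beside it stands a barrier that comes to 10.5 kcal/mol in electronic energy above the minimum at the reactant end of the path at ωB97M-V/def2-TZVP//B3LYP-D3(BJ)/def2-SVP in the gas phase. The path runs in one stage.

Where along the stretch does C8-C4 reach the middle of its change? C8-C4 is half changed at 50% of the stretch of the path in which the bonds change.

Turn once more to C8 and C4, the pair that closes the ring. 74% into the stretch of the path in which the bonds change, the electronic energy at B3LYP-D3(BJ)/def2-SVP in the gas phase stands at 6.5 kcal/mol below the minimum at the reactant end of the path; C8-C4 is 1.94 Å long (bond order 0.80). The path goes on beyond the point at 74% of that stretch: the energy there is still 35.8 kcal/mol above the minimum at the product end of the path. The calculation gives a reaction energy of -42.3 kcal/mol in electronic energy between the minima at the two ends of the path at B3LYP-D3(BJ)/def2-SVP in the gas phase. On the same geometries the more reliable ωB97M-V/def2-TZVP gives this step a reaction energy of -49.8 kcal/mol.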